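Start with the groups around the reacting atoms in `C=[C:7]([O:8]C)[C@:6](C)(N)[C:1]#N>>C=[C:7]=[C:6](C)N.C[O:8][C:1]#N`: C7 carries a methoxy group through O8 and a double bond to a terminal methylene, and its neighbour C6, a stereocentre, carries a methyl group, an amino group and a cyano group through C1. The steps classed with this one are steps that start from one molecule, taken from two public data sets and computed anew; they share one pattern of bonds with it: a carbon-oxygen bond forms, a carbon-carbon bond breaks, a carbon-oxygen bond breaks and a carbon-carbon single bond becomes a double bond. For the class it counts which bonds change and which of them share an atom, nothing else in the molecule; no member has more than 10 non-hydrogen atoms. The reactant `C=[C:7]([O:8]C)[C@:6](C)(N)[C:1]#N` is an open-chain enol ether, and its oxygen O8 and the cyano carbon C1 are three bonds apart along the path through C7 and C6. In this step O8-C1 forms, joining the methoxy oxygen to the cyano carbon. C6-C1 breaks, taking the cyano carbon off C6, and C7-O8 breaks, taking the oxygen off C7. C6-C7 rises to a double bond. At the saddle point the reacting atoms C1, C6, C7 and O8 form a ring of four atoms. One molecule gives two: the allene `C=[C:7]=[C:6](C)N`, in which C7 now bears two double bonds, and methyl cyanate `C[O:8][C:1]#N`, in which C1 now bears O8. The geometries come from B3LYP-D3(BJ)/def2-SVP; the barriers, electronic energies in the gas phase, count from the minimum at the reactant end of the path. Between B3LYP/def2-SVP and B3LYP-D3(BJ)/def2-SVP this step's barrier moves by +0.4 kcal/mol: from 88.7 kcal/mol to 89.1 kcal/mol. Among the 343 steps of its class computed alike the median move is -0.1 kcal/mol; between -0.8 kcal/mol and +0.4 kcal/mol lie eight of ten: this step lies at the upper edge of that span. The class's median move is small, -0.1 kcal/mol, so it is the allowance that counts; what carries over to a next step computed alike is the barrier at B3LYP/def2-SVP plus the class's median, with an allowance of 0.7 kcal/mol, as an estimate of the barrier at B3LYP-D3(BJ)/def2-SVP: the sum lay that near in eight of ten or more of the steps counted. With nothing added this step's barriers at B3LYP/def2-SVP and at B3LYP-D3(BJ)/def2-SVP lie 0.4 kcal/mol apart; the sum with the median, 88.6 kcal/mol, is 0.5 kcal/mol off, within the allowance; on this step the median added makes the miss larger, not smaller. This step belongs to the 343 steps counted.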